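Reactant as drawn, `FC(F)(F)[C:1]1=[C:4](c2ncco2)[CH2:8][C:2](=[O:7])[CH2:3]1`: C1 carries a trifluoromethyl group and C4 an oxazole ring, joined through the ring carbon that stands between the oxazole nitrogen and oxygen. C1 and C4 share the carbocycle's double bond. C3 is a methylene group on C1, C8 a methylene group on C4, and each of them is also bonded to C2, the carbonyl carbon, which holds O7. Counting round C1, C4, C8, C2 and C3 gives a ring of five atoms, all carbon. The whole step: `FC(F)(F)[C:1]1=[C:4](c2ncco2)[CH2:8][C:2](=[O:7])[CH2:3]1>>[O+:7]#[C-:2].FC(F)(F)[C:1]([C:4](c1ncco1)=[CH2:8])=[CH2:3]`.

As drawn, from left to right, this step is a cheletropic loss of carbon monoxide from a cyclic ketone to a diene.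

Start at C2, the atom that leaves the ring, taking O7 with it and nothing else. Both of its ring bonds break: C8-C2 and C3-C2. C2-O7 rises to a triple bond, drawn with a formal positive charge on O7 and a formal negative charge on C2. In the carbon skeleton left behind, C8-C4 rises to a double bond, C1-C3 rises to a double bond, and C4-C1 drops to a single bond. Worth noting for later: each changed bond joins a pair of atoms already bonded in the reactant, and neither substituent has a bond among the changes. Besides the carbon monoxide `[C-]#[O+]`, the step gives the open-chain diene `[CH2:8]=[C:4]([C:1](=[CH2:3])C(F)(F)F)c1ncco1`, with methylene ends at C3 and C8, the trifluoromethyl group on C1 and the oxazole ring on C4.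

On geometries from B3LYP-D3(BJ)/def2-SVP throughout: electronic energies in the gas phase, with barriers from the reactant at its lowest located minimum. Between B3LYP-D3(BJ)/def2-SVP and B3LYP-D3(BJ)/def2-TZVP this step's barrier moves by -3.3 kcal/mol: from 56.0 kcal/mol to 52.7 kcal/mol. For that change the class's median is -3.5 kcal/mol over 378 steps computed alike; eight of ten lie between -4.0 kcal/mol and -2.7 kcal/mol; this step lies inside that span. For a next step of this class computed alike: add the class's median to the barrier at B3LYP-D3(BJ)/def2-SVP and allow for 0.8 kcal/mol: so near the sum came to the barrier at B3LYP-D3(BJ)/def2-TZVP in eight of ten or more of these steps. Tried on this step: 52.5 kcal/mol expected, 52.7 kcal/mol found at B3LYP-D3(BJ)/def2-TZVP: off by 0.2 kcal/mol, inside the allowance.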